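Groups on the reacting atoms, from the drawing: `CC(C)O[C:9](=[O:10])[CH:3]=[C:8]=[O:4].FC(F)(F)[C:6]#[CH:1]>>CC(C)O[c:9]1[o:10][cH:1][c:6](C(F)(F)F)[c:8](=[O:4])[cH:3]1`. In the alpha-oxoketene, C9 carries the isopropoxy group and the carbonyl oxygen O10. C3 bears one hydrogen and links C9 to C8, and C8 is the ketene carbon with O4 on it. In the alkyne, the trifluoromethyl group stands on C6, and C1 is the terminal carbon with its hydrogen. Two new bonds form, O10-C1 and C8-C6. The drawn product holds a six-membered ring. The step drawn here, read from left to right, is a [4+2] cycloaddition of an alpha-oxoketene with an alkyne to a 4H-pyran-4-one.

From the structures one would expect the ketene carbon C8 to be electrophilic. The trifluoromethyl group should make the alkyne electron poor. The forecaster reasoned that this pairing was mismatched in polarity, which should raise the barrier. Alkynes should also be sluggish partners, since the stiff linear geometry would have to bend in the transition state. The forecaster expected a downhill step, since a reactive ketene would become a pyranone ring with added stabilisation, and two pi bonds would be traded for two sigma bonds.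

Convention for everything below: energies are given in electronic energy at ωB97M-V/def2-TZVP//B3LYP-D3(BJ)/def2-SVP in the gas phase, unless something else is named, and a barrier is counted from the separated molecules. The calculation has a barrier in electronic energy above the separated molecules at ωB97M-V/def2-TZVP//B3LYP-D3(BJ)/def2-SVP in the gas phase that comes to 24.6 kcal/mol. For the climb itself, the blind forecast of 28.0 kcal/mol for the barrier in electronic energy above the separated molecules at ωB97M-V/def2-TZVP//B3LYP-D3(BJ)/def2-SVP in the gas phase was 3.4 kcal/mol too high.

Zero-point energy is the vibrational energy that a molecule keeps even at absolute zero. With that term the saddle point stands at a barrier in electronic energy with zero-point energy above the separated molecules at ωB97M-V/def2-TZVP//B3LYP-D3(BJ)/def2-SVP in the gas phase that comes to 25.4 kcal/mol. Enthalpy brings a barrier in enthalpy above the separated molecules at ωB97M-V/def2-TZVP//B3LYP-D3(BJ)/def2-SVP in the gas phase that comes to 25.0 kcal/mol. The next kind is free energy, with a barrier in free energy (harmonic, 1 atm) above the separated molecules at ωB97M-V/def2-TZVP//B3LYP-D3(BJ)/def2-SVP in the gas phase that comes to 37.5 kcal/mol. Going from electronic energy to free energy (harmonic, 1 atm) at B3LYP-D3(BJ)/def2-SVP in the gas phase raises the barrier, counted from the separated molecules, by 12.9 kcal/mol. Treating the low modes after Grimme gives a barrier in free energy (low modes after Grimme, 1 atm) above the separated molecules at ωB97M-V/def2-TZVP//B3LYP-D3(BJ)/def2-SVP in the gas phase that comes to 38.5 kcal/mol. Changing the standard state gives a barrier in free energy (harmonic, 1 M) above the separated molecules at ωB97M-V/def2-TZVP//B3LYP-D3(BJ)/def2-SVP in the gas phase that comes to 35.6 kcal/mol, and with both changes the calculation has a barrier in free energy (low modes after Grimme, 1 M) above the separated molecules at ωB97M-V/def2-TZVP//B3LYP-D3(BJ)/def2-SVP in the gas phase that comes to 36.6 kcal/mol.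

So far every count starts from the separated molecules. The other starting point is the complex of the two partners. From there the electronic count shows a barrier in electronic energy above the complex of the two partners at ωB97M-V/def2-TZVP//B3LYP-D3(BJ)/def2-SVP in the gas phase that comes to 28.8 kcal/mol. Zero-point energy makes that a barrier in electronic energy with zero-point energy above the complex of the two partners at ωB97M-V/def2-TZVP//B3LYP-D3(BJ)/def2-SVP in the gas phase that comes to 29.2 kcal/mol. Enthalpy brings a barrier in enthalpy above the complex of the two partners at ωB97M-V/def2-TZVP//B3LYP-D3(BJ)/def2-SVP in the gas phase that comes to 28.1 kcal/mol. Free energy has a barrier in free energy (harmonic, 1 atm) above the complex of the two partners at ωB97M-V/def2-TZVP//B3LYP-D3(BJ)/def2-SVP in the gas phase that comes to 32.6 kcal/mol. With the low modes after Grimme, the same zero shows a barrier in free energy (low modes after Grimme, 1 atm) above the complex of the two partners at ωB97M-V/def2-TZVP//B3LYP-D3(BJ)/def2-SVP in the gas phase that comes to 31.0 kcal/mol.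

Next, how far apart the two zeros lie. Counted from the complex of the two partners the barrier in electronic energy at B3LYP-D3(BJ)/def2-SVP in the gas phase is 5.6 kcal/mol higher than counted from the separated molecules. Keep basis-set superposition in mind: with a double-zeta basis, partners that sit close use each other's basis functions, so the complex and the saddle point both come out a few kcal/mol too low relative to the separated molecules.

Last, where the step leads. The path has a -42.0 kcal/mol reaction energy in electronic energy between the minima at the two ends of the path at ωB97M-V/def2-TZVP//B3LYP-D3(BJ)/def2-SVP in the gas phase. The same path has a -47.3 kcal/mol reaction energy in electronic energy between the minima at the two ends of the path at B3LYP-D3(BJ)/def2-SVP in the gas phase. The step has a -47.8 kcal/mol reaction energy in electronic energy between the separate, relaxed molecules of the two sides at ωB97M-V/def2-TZVP//B3LYP-D3(BJ)/def2-SVP in the gas phase. The blind forecast of -52.0 kcal/mol for the reaction energy in electronic energy between the separate, relaxed molecules of the two sides at ωB97M-V/def2-TZVP//B3LYP-D3(BJ)/def2-SVP in the gas phase was 4.2 kcal/mol too low.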